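`O=[C:4]=[CH:3]Br.FC(F)[CH:8]=[O:2]>>O=[C:4]1[C@H:3](Br)[C@H:8](C(F)F)[O:2]1`

`O=[C:4]=[CH:3]Br.COC(OC)[CH:8]=[O:2]>>COC(OC)[C@@H:8]1[C@H:3](Br)[C:4](=O)[O:2]1`

The two reactions drawn here belong to one class: read from left to right, each is a [2+2] cycloaddition of a ketene with a carbonyl compound to a beta-lactone.

The single change between the two structures lies in the group on C8: the difluoromethyl member carries a difluoromethyl group there, a carbon bearing two fluorines and one hydrogen, and the dimethoxymethyl member a dimethoxymethyl group, a carbon bearing two methoxy groups and one hydrogen. Both members start from one and the same ketene, in which C3 bears a bromine and a hydrogen and is doubly bonded to C4, the carbon that also holds the ketene oxygen. The second molecule in each is an aldehyde, with C8 doubly bonded to O2 and bearing one hydrogen beside the varied group. In both reactions two bonds form, C3-C8 and C4-O2. C3-C4 drops to a single bond, and C8-O2 drops to a single bond. The varied group is bonded directly to C8, an atom that gains a bond, and none of the group's own bonds changes as drawn. Each product is a four-membered ring of three carbons and one oxygen. In it, C4 is a carbonyl carbon bonded to O2, C3 holds the bromine, and C8 holds the varied group.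

The numbers compared are barriers at B3LYP-D3(BJ)/def2-SVP in the gas phase; a gap is called only where it is larger than 1.0 kcal/mol; both kinds of energy rest on the geometries computed at B3LYP-D3(BJ)/def2-SVP, and the harmonic frequencies are computed there too; both members' barriers are counted from the separated molecules; the zero-point-corrected energy is the electronic energy plus the zero-point energy of the harmonic vibrations.

The difluoromethyl member's barrier stands at 14.5 kcal/mol and the dimethoxymethyl member's at 15.5 kcal/mol in electronic energy; the gap, 1.0 kcal/mol, is too close to call.

For the difluoromethyl member the barrier in the zero-point-corrected energy is 15.8 kcal/mol, for the dimethoxymethyl member it is 17.0 kcal/mol: the difluoromethyl member has the lower barrier, by 1.2 kcal/mol.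

The change from electronic energy to the zero-point-corrected energy moves the difluoromethyl member's barrier by +1.3 kcal/mol and the dimethoxymethyl member's by +1.5 kcal/mol; the gap, the dimethoxymethyl member's barrier less the difluoromethyl member's, goes from +1.0 kcal/mol to +1.2 kcal/mol: a move of 0.2 kcal/mol.

Among 461 counted pairs that 357 reactions of the class form, by size, the median move is 1.6 kcal/mol for a barrier and 0.1 kcal/mol for a gap, and eight gaps of ten move by 0.3 kcal/mol or less; the order that is called in electronic energy, in 338 pairs, stands in the zero-point-corrected energy in 333, is turned round in none and is too close to call in 5; the count takes in this pair too.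

Turning to a further pair of the class, the gap in electronic energy carries over to the zero-point-corrected energy as it is, within 0.3 kcal/mol in eight cases of ten; a single barrier is another matter: its median move, 1.6 kcal/mol, is at least twice the gap's, 0.1 kcal/mol; the 0.3 kcal/mol comes from the spread of the gaps' moves and says nothing of the error of the harmonic treatment.

For this pair the gap's move is 0.2 kcal/mol: within the 0.3 kcal/mol that covers eight cases of ten; too close to call in electronic energy, the pair's order is called in the zero-point-corrected energy: the difluoromethyl member has the lower barrier.

How often such an estimate holds was counted on some computed cases of the class; for further cases it may hold less often.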